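We begin with the ring of atoms in which the bonds change, and we write the whole step on the board: `CC(=O)O/[CH:6]=[CH:7]/[CH:4]=[CH2:2].c1coc(C[CH:8]=[O:5])c1>>CC(=O)O[C@@H:6]1[CH:7]=[CH:4][CH2:2][C@H:8](Cc2ccco2)[O:5]1`. The step drawn here, read from left to right, is a hetero-Diels-Alder reaction of a diene with a heterodienophile. Let us walk through the atoms. C2, C4, C7 and C6 are the four carbons of the diene `[CH2:2]=[CH:4]/[CH:7]=[CH:6]/OC(C)=O`, with the acetyloxy group on C6. C8 and O5 are the carbonyl of `[O:5]=[CH:8]Cc1ccco1`, and C8 also carries a methylene group joined to a furan ring. Two bonds form: C2-C8 and C6-O5. C4-C7 rises to a double bond. C2-C4 drops to a single bond, C7-C6 drops to a single bond, and C8-O5 drops to a single bond. At the saddle point these reacting atoms form a ring of six atoms, and its shape is endo.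

The saddle point and the minima on both sides were optimised at B3LYP-D3(BJ)/def2-SVP in the gas phase, and every other level on our board is a single point on those geometries. How high is the barrier at that level? How far does the number differ from one level to the next, and what does each level give for the reaction energy?

Energies are given in electronic energy at B3LYP-D3(BJ)/def2-SVP in the gas phase and a barrier is counted from the separated molecules, unless something else is named. For the climb to the saddle point, the calculation finds a 13.7 kcal/mol barrier at B3LYP-D3(BJ)/def2-SVP in the gas phase, in electronic energy, above the separated molecules. The full step comes with a -33.5 kcal/mol reaction energy at B3LYP-D3(BJ)/def2-SVP in the gas phase, in electronic energy, between the separate, relaxed molecules of the two sides.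

We take the other levels in the order their names suggest. Next is B3LYP/def2-SVP, which shares its basis set with the geometry's own level. This single point gives a 22.8 kcal/mol barrier at B3LYP/def2-SVP//B3LYP-D3(BJ)/def2-SVP in the gas phase, in electronic energy, above the separated molecules. For the full step we write down a -21.9 kcal/mol reaction energy at B3LYP/def2-SVP//B3LYP-D3(BJ)/def2-SVP in the gas phase, in electronic energy, between the separate, relaxed molecules of the two sides. With B3LYP-D3(BJ)/def2-SVP as the reference, B3LYP/def2-SVP//B3LYP-D3(BJ)/def2-SVP gives a barrier, counted from the separated molecules, that is 9.1 kcal/mol higher, in electronic energy in the gas phase.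

Now the basis set changes, and B3LYP-D3(BJ)/6-31G(d) goes on the board. The saddle point stands at a 13.0 kcal/mol barrier at B3LYP-D3(BJ)/6-31G(d)//B3LYP-D3(BJ)/def2-SVP in the gas phase, in electronic energy, above the separated molecules. The two sides of the step are separated by a -34.1 kcal/mol reaction energy at B3LYP-D3(BJ)/6-31G(d)//B3LYP-D3(BJ)/def2-SVP in the gas phase, in electronic energy, between the separate, relaxed molecules of the two sides. With B3LYP-D3(BJ)/def2-SVP as the reference, B3LYP-D3(BJ)/6-31G(d)//B3LYP-D3(BJ)/def2-SVP moves the barrier, counted from the separated molecules, by no more than 0.7 kcal/mol, in electronic energy in the gas phase: the two values count as about the same.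

Two levels remain, PBE0-D3(BJ)/def2-TZVP and ωB97M-V/def2-TZVP, and they share one basis set. We start with the former, which yields a 14.2 kcal/mol barrier at PBE0-D3(BJ)/def2-TZVP//B3LYP-D3(BJ)/def2-SVP in the gas phase, in electronic energy, above the separated molecules. Beside it we note a -35.3 kcal/mol reaction energy at PBE0-D3(BJ)/def2-TZVP//B3LYP-D3(BJ)/def2-SVP in the gas phase, in electronic energy, between the separate, relaxed molecules of the two sides. With B3LYP-D3(BJ)/def2-SVP as the reference, PBE0-D3(BJ)/def2-TZVP//B3LYP-D3(BJ)/def2-SVP moves the barrier, counted from the separated molecules, by no more than 0.5 kcal/mol, in electronic energy in the gas phase: the two values count as about the same.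

The last column on the board gets an 18.1 kcal/mol barrier at ωB97M-V/def2-TZVP//B3LYP-D3(BJ)/def2-SVP in the gas phase, in electronic energy, above the separated molecules. Under it goes a -35.3 kcal/mol reaction energy at ωB97M-V/def2-TZVP//B3LYP-D3(BJ)/def2-SVP in the gas phase, in electronic energy, between the separate, relaxed molecules of the two sides. With B3LYP-D3(BJ)/def2-SVP as the reference, ωB97M-V/def2-TZVP//B3LYP-D3(BJ)/def2-SVP gives a barrier, counted from the separated molecules, that is 4.4 kcal/mol higher, in electronic energy in the gas phase.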